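Let us start with what sits on the ring of `C[C@@H:5]1[N:1]=[N:7][CH2:2][CH:8]=[C:3]1c1ccoc1`. The ring holds six atoms, four carbons and two nitrogens. C5 carries a methyl group and is bonded to N1. C2 is a plain methylene bonded to N7. The furan ring hangs on C3, the neighbour of C5, and C3 is double-bonded to C8. We write the step as drawn: `C[C@@H:5]1[N:1]=[N:7][CH2:2][CH:8]=[C:3]1c1ccoc1>>C/[CH:5]=[C:3](\c1ccoc1)[CH:8]=[CH2:2].[N:1]#[N:7]`.

As drawn, from left to right, this step is a retro-Diels-Alder loss of dinitrogen from a 3,6-dihydropyridazine to a diene.

On our board, C5-N1 and C2-N7 break, C5-C3 and C8-C2 rise to double bonds, N7-N1 rises to a triple bond, and C3-C8 drops to a single bond.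

Now the forecaster, who had only the structures to go on. The forecaster pictured one cyclic motion in which both carbon-nitrogen bonds would stretch evenly. The forecaster reasoned that the methyl on C5 and the furan ring on C3 should stabilize the developing double bonds. It reasoned that the two breaking bonds would be relatively weak and that the forming triple bond should help the transition state. The forecaster expected dinitrogen to be the best possible sink, and it expected the conjugated diene to add to a strongly downhill step.

How high is the climb? We fix our terms before we answer. What follows is electronic energy at ωB97M-V/def2-TZVP on geometries from B3LYP-D3(BJ)/def2-SVP in the gas phase wherever nothing else is named, with each barrier counted from the reactant at its lowest located minimum.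

The climb to the saddle point comes out as a 12.6 kcal/mol barrier in electronic energy above the reactant at its lowest located minimum at ωB97M-V/def2-TZVP//B3LYP-D3(BJ)/def2-SVP in the gas phase. On the height of that climb, the blind forecast of 27.0 kcal/mol for the barrier in electronic energy above the reactant at its lowest located minimum at ωB97M-V/def2-TZVP//B3LYP-D3(BJ)/def2-SVP in the gas phase came out 14.4 kcal/mol too high.

We have a second place to start the count: the minimum that the path itself reaches on the reactant side. Here the calculation shows an 11.8 kcal/mol barrier in electronic energy above the minimum at the reactant end of the path at ωB97M-V/def2-TZVP//B3LYP-D3(BJ)/def2-SVP in the gas phase.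

Next we keep the geometries and change the method. On the geometries optimised at B3LYP-D3(BJ)/def2-SVP, the saddle point's and those of the minima on both sides, the barrier in electronic energy above the reactant at its lowest located minimum in the gas phase comes to 10.6 kcal/mol at B3LYP-D3(BJ)/def2-SVP, 9.9 kcal/mol at B3LYP-D3(BJ)/6-31G(d), 14.1 kcal/mol at PBE0-D3(BJ)/def2-SVP, 13.8 kcal/mol at ωB97X-D/def2-TZVP and 12.6 kcal/mol at ωB97M-V/def2-TZVP.

We can also take each method in turn against the one that made the geometries. First, in electronic energy in the gas phase, the change from B3LYP-D3(BJ)/def2-SVP to PBE0-D3(BJ)/def2-SVP//B3LYP-D3(BJ)/def2-SVP raises the barrier, counted from the reactant at its lowest located minimum, by 3.5 kcal/mol. Second, in electronic energy in the gas phase, the change from B3LYP-D3(BJ)/def2-SVP to ωB97X-D/def2-TZVP//B3LYP-D3(BJ)/def2-SVP raises the barrier, counted from the reactant at its lowest located minimum, by 3.3 kcal/mol. Third, in electronic energy in the gas phase, the change from B3LYP-D3(BJ)/def2-SVP to B3LYP-D3(BJ)/6-31G(d)//B3LYP-D3(BJ)/def2-SVP moves the barrier, counted from the reactant at its lowest located minimum, by 0.6 kcal/mol, which counts as about the same.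

Two solvents remain on our list, each with two continuum models. Going from the gas phase to a conductor-like polarizable continuum model of toluene at B3LYP-D3(BJ)/def2-SVP, in electronic energy, raises the barrier, counted from the reactant at its lowest located minimum, by 1.3 kcal/mol. Going from the gas phase to the SMD (solvation model based on density) continuum model of toluene at B3LYP-D3(BJ)/def2-SVP, in electronic energy, raises the barrier, counted from the reactant at its lowest located minimum, by 1.6 kcal/mol. Going from the gas phase to a conductor-like polarizable continuum model of acetonitrile at B3LYP-D3(BJ)/def2-SVP, in electronic energy, raises the barrier, counted from the reactant at its lowest located minimum, by 2.3 kcal/mol. Going from the gas phase to the SMD (solvation model based on density) continuum model of acetonitrile at B3LYP-D3(BJ)/def2-SVP, in electronic energy, raises the barrier, counted from the reactant at its lowest located minimum, by 3.0 kcal/mol.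

Where does the step lead? Our main figure is a reaction energy in electronic energy between the minima at the two ends of the path at ωB97M-V/def2-TZVP//B3LYP-D3(BJ)/def2-SVP in the gas phase that comes to -36.0 kcal/mol. Beside it we write a reaction energy in electronic energy between the minima at the two ends of the path at B3LYP-D3(BJ)/def2-SVP in the gas phase that comes to -32.1 kcal/mol. We close the board with a reaction energy in electronic energy between the separate, relaxed molecules of the two sides at ωB97M-V/def2-TZVP//B3LYP-D3(BJ)/def2-SVP in the gas phase that comes to -34.9 kcal/mol. The blind forecast of -52.0 kcal/mol for the reaction energy in electronic energy between the separate, relaxed molecules of the two sides at ωB97M-V/def2-TZVP//B3LYP-D3(BJ)/def2-SVP in the gas phase came out 17.1 kcal/mol too low.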